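`C[CH:9]1[O:2][C:6](=O)N[CH2:4]1`

Question: what does replacing the hydrogen on C9 of the ring carbamate by a methyl group do to the barrier of its fragmentation into an aldehyde and a three-membered lactam?

Start from the structures as drawn. The methyl member is `C[CH:9]1[CH2:4]N[C:6](=O)[O:2]1` and the hydrogen member is `O=[C:6]1N[CH2:4][CH2:9][O:2]1`. In both, a ring of five atoms holds O2, C6, the nitrogen, C4 and C9. C6 carries the outer carbonyl oxygen and sits between O2 and the nitrogen. C4 is a methylene group next to the nitrogen. C9 is bonded to O2 and to C4, and it carries the group that varies. The labelled reaction of the methyl member is `C[CH:9]1[O:2][C:6](=O)N[CH2:4]1>>C[CH:9]=[O:2].O=[C:6]1N[CH2:4]1`. C9-C4 breaks. C6-O2 breaks. C4-C6 forms and closes the small ring. C9-O2 rises to a double bond in the aldehyde. The varied group therefore sits directly on an atom that gives up one bond, and away from the new bond C4-C6. The four reacting atoms make a ring of four at the transition state.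

The forecaster reasoned that the cost of opening two ring bonds and closing the small ring would be common to both members. It reasoned that C9 should turn from tetrahedral to trigonal on the way, and that a methyl group there should stabilise that developing centre. The forecaster thought that the bond from C9 to C4 would be easier to stretch with the extra substituent. It expected part of the stabilisation of the substituted aldehyde to be felt already at the transition state. The methyl member was expected to need the smaller climb.

For the energies, the level is ωB97M-V/def2-TZVP//B3LYP-D3(BJ)/def2-SVP in the gas phase and the energies are given in electronic energy, unless something else is named; a barrier is counted from the minimum at the reactant end of the path. On the direction: the blind forecast that the methyl member would have the lower barrier holds: the barrier in electronic energy above the minimum at the reactant end of the path at ωB97M-V/def2-TZVP//B3LYP-D3(BJ)/def2-SVP in the gas phase for the methyl member, 108.3 kcal/mol, is lower than that for the hydrogen member, 109.5 kcal/mol. The calculation gives the difference directly: the barrier in electronic energy above the minimum at the reactant end of the path at ωB97M-V/def2-TZVP//B3LYP-D3(BJ)/def2-SVP in the gas phase of the methyl member lies 1.2 kcal/mol below that of the hydrogen member. On its size: the blind forecast of 2.5 kcal/mol for the gap by which the methyl member would lie below the other, both barriers taken in electronic energy above the minimum at the reactant end of the path at ωB97M-V/def2-TZVP//B3LYP-D3(BJ)/def2-SVP in the gas phase, came out 1.3 kcal/mol too large, which counts as a hit.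

Now the transition states, where by bond order is meant the Wiberg bond order in the IAO basis, at B3LYP-D3(BJ)/def2-SVP. The group stands on C9. The bond to ask about next is C9-C4: at the transition state of the methyl member, C9-C4 is further along than C4-C6, and at the transition state of the hydrogen member, C9-C4 is further along than C4-C6. For the bond at the other side of O2, C6-O2 is further along than C4-C6 at the transition state of the methyl member, and C6-O2 is further along than C4-C6 at the transition state of the hydrogen member. As for the position on the path, the transition state is late in both members. Set side by side, the two members are about the same in the mean share of their change in bond order that the three forming and breaking bonds have made, the share of its change in bond order that C4-C6 has made, the share of its change in bond order that C9-C4 has made, the share of its change in bond order that C6-O2 has made and the synchronicity, all at the transition state. At the end of the step, the calculation finds that the reaction energy in electronic energy between the minima at the two ends of the path at ωB97M-V/def2-TZVP//B3LYP-D3(BJ)/def2-SVP in the gas phase for the hydrogen member, 65.3 kcal/mol, is higher than that for the methyl member, 60.1 kcal/mol.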